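`CC(C)/[CH:4]=[S+:9]/[O-:8].C[C:5]#[C:7]CC#N`

What does exchanging one group on C4 do to the barrier and to the transition state of this ring-forming addition to an alkyne?

The single change is the group on C4: isopropyl in one member, 4-chlorophenyl in the other. The isopropyl member is drawn as `CC(C)/[CH:4]=[S+:9]/[O-:8].C[C:5]#[C:7]CC#N>>CC(C)[C@H:4]1[S:9][O:8][C:7](CC#N)=[C:5]1C`, and the 4-chlorophenyl member as `Clc1ccc(/[CH:4]=[S+:9]/[O-:8])cc1.C[C:5]#[C:7]CC#N>>C[C:5]1=[C:7](CC#N)[O:8][S:9][C@H:4]1c1ccc(Cl)cc1`. The isopropyl group joins C4 through a saturated carbon bearing two methyl groups, while the 4-chlorophenyl group joins it through a ring carbon, with chlorine at the para position of that ring. Everything else is the same in both reactions. The alkyne partner carries a methyl group on C5 and a cyanomethyl group on C7.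

C4 is itself a reacting atom: it gains a bond, and the changed group sits directly on it. In the reactant, C4 is double-bonded to S9, which bears a formal positive charge, and S9 is bonded to O8, which bears a formal negative charge. Two bonds form, C4-C5 and O8-C7, and C4, C5, C7, O8 and S9 end up in a ring of five atoms. C4-S9 drops to a single bond. C5-C7, a triple bond in the alkyne, stands as a double bond in the ring, where S9 and O8 are neutral as drawn.

Two things are open. Does a change on this atom reach the barrier at all? And do the transition states look different between the members?

For the energies, the setting, unless another is named: electronic energy, ωB97M-V/def2-TZVP//B3LYP-D3(BJ)/def2-SVP, the gas phase, with a barrier measured from the separated molecules. On the barrier itself, from the isopropyl member to the 4-chlorophenyl member the barrier in electronic energy above the separated molecules at ωB97M-V/def2-TZVP//B3LYP-D3(BJ)/def2-SVP in the gas phase goes down by 3.1 kcal/mol, from 20.9 kcal/mol to 17.8 kcal/mol.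

Now the transition states, each with its ring of five reacting atoms. The bond orders are of Wiberg's kind, in the IAO basis, at B3LYP-D3(BJ)/def2-SVP. Where on the path do the two saddle points stand? The transition state is early in both members.

The changed group sits on C4. The bond to ask about next is C4-C5, the new link from that carbon to the alkyne, and then O8-C7 at the other alkyne carbon. How much of its change has each bond made, and how evenly do the two move? The two members are about the same in the mean share of their change in bond order that the two forming bonds have made, the share of its change in bond order that C4-C5 has made, the share of its change in bond order that O8-C7 has made and the synchronicity, all at the transition state. Setting the two new bonds against each other, C4-C5 and O8-C7 are about equally far along at the transition state of the 4-chlorophenyl member.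

Where does the step end, once the ring is closed? The reaction energy in electronic energy between the separate, relaxed molecules of the two sides at ωB97M-V/def2-TZVP//B3LYP-D3(BJ)/def2-SVP in the gas phase for the isopropyl member, -53.0 kcal/mol, and that for the 4-chlorophenyl member, -52.6 kcal/mol, are about the same.

For the method that supplied the geometries, the barrier in electronic energy above the separated molecules at B3LYP-D3(BJ)/def2-SVP in the gas phase for the 4-chlorophenyl member, 8.0 kcal/mol, is lower than that for the isopropyl member, 10.2 kcal/mol.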